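Same in both reactions: a five-membered ring with a methyl group on nitrogen, two neighbouring carbonyl groups, a chlorine on one end of the ring double bond and an aryl group on the other end. The step is the same as well, drawn here for the 4-fluorophenyl member: `C[N:1]1[C:3](=[O:7])[C:5](=O)[C:2](Cl)=[C:6]1c1ccc(F)cc1>>C/[N:1]=[C:6](\c1ccc(F)cc1)[C:2](Cl)=[C:5]=O.[C-:3]#[O+:7]`. Reading it atom by atom, N1-C3 breaks and C3-C5 breaks, so C3 leaves with O7 as `[C-]#[O+]`. What stays behind is the open chain `C/[N:1]=[C:6](/[C:2](Cl)=[C:5]=O)c1ccc(F)cc1`. In that chain N1-C6 rises to a double bond, C2-C6 drops to a single bond and C5-C2 rises to a double bond.

The one difference is the group on C6: 4-fluorophenyl in `C[N:1]1[C:3](=[O:7])[C:5](=O)[C:2](Cl)=[C:6]1c1ccc(F)cc1`, pentafluorophenyl in `C[N:1]1[C:3](=[O:7])[C:5](=O)[C:2](Cl)=[C:6]1c1c(F)c(F)c(F)c(F)c1F`. C6 stays bonded to N1 and C2 from start to end, so the group sits on an atom that neither gains nor loses a bond as drawn. That atom is next to N1, which does lose a bond.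

Open questions for later me: what does swapping the group do to the barrier? At the saddle point, how far has N1-C3 come in each member, and how far has C3-C5 come? How evenly do those two bonds change? Where does each member end up in energy?

Convention for the energies: energies are given in electronic energy at ωB97M-V/def2-TZVP//B3LYP-D3(BJ)/def2-SVP in the gas phase, unless something else is named, and a barrier is counted from the reactant at its lowest located minimum. On the barrier itself, going from the pentafluorophenyl member to the 4-fluorophenyl member raises the barrier in electronic energy above the reactant at its lowest located minimum at ωB97M-V/def2-TZVP//B3LYP-D3(BJ)/def2-SVP in the gas phase by 1.9 kcal/mol, from 45.6 kcal/mol to 47.5 kcal/mol.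

Now the two saddle points. Convention for the bonds: bond orders are Wiberg bond orders in the IAO basis, at B3LYP-D3(BJ)/def2-SVP. On position along the path, the transition state is late in both members. The bond to look at next is N1-C3, the one at the atom bonded to C6. Then comes C3-C5, at the other side of the leaving carbon, and then the evenness of the two. In the calculation, the two members are about the same in the mean share of their change in bond order that the two breaking bonds have made, the share of its change in bond order that N1-C3 has made, the share of its change in bond order that C3-C5 has made and the synchronicity, all at the transition state.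

That leaves the end of the step, the open chain plus the leaving molecule in each case. The computed comparison there: the reaction energy in electronic energy between the separate, relaxed molecules of the two sides at ωB97M-V/def2-TZVP//B3LYP-D3(BJ)/def2-SVP in the gas phase for the 4-fluorophenyl member, 36.3 kcal/mol, is higher than that for the pentafluorophenyl member, 33.5 kcal/mol.

Finally the barrier again, from the geometry calculation: the barrier in electronic energy above the reactant at its lowest located minimum at B3LYP-D3(BJ)/def2-SVP in the gas phase for the 4-fluorophenyl member, 50.7 kcal/mol, is higher than that for the pentafluorophenyl member, 48.2 kcal/mol.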